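Next to the reacting atoms of `C[C:4]1=[C:8](c2ccco2)[CH2:3][C:5](=[O:6])[CH2:9]1>>C[C:4]([C:8](c1ccco1)=[CH2:3])=[CH2:9].[C-:5]#[O+:6]` stand a furan ring, joined to C8 through its carbon beside the ring oxygen, and a methyl group on C4. The step drawn here, read from left to right, is a cheletropic loss of carbon monoxide from a cyclic ketone to a diene. The reactant, `C[C:4]1=[C:8](c2ccco2)[CH2:3][C:5](=[O:6])[CH2:9]1`, is a five-membered cyclic ketone with one carbon-carbon double bond in its ring. Its carbonyl carbon C5 carries O6 and is bonded to two methylene carbons, C3 and C9. C3 is bonded to C8 and C9 to C4, and C4 and C8 are the two ends of the ring double bond. Two molecules stand on the product side. One is the open-chain diene `[CH2:9]=[C:4](C)[C:8](=[CH2:3])c1ccco1`, with C4 and C8 as its two inner carbons and C3 and C9 as its two methylene ends. The other is carbon monoxide, `[C-:5]#[O+:6]`, made up of C5 and O6, with a formal negative charge on C5 and a formal positive charge on O6. Two bonds break, C3-C5 and C9-C5. No pair of atoms unbonded in the ketone is bonded in the products. C3-C8 and C4-C9 each rise to a double bond. C8-C4 drops to a single bond. C5-O6, drawn double in the ketone, is drawn triple in carbon monoxide. Both levels are run on one set of geometries, from B3LYP-D3(BJ)/def2-SVP; the comparison is of electronic energies in the gas phase; each reaction energy is taken between the separate, relaxed molecules of the two sides. This step's reaction energy reads 27.7 kcal/mol at M06-2X/def2-TZVP and 28.6 kcal/mol at ωB97M-V/def2-TZVP; the shift is +0.9 kcal/mol. In this class, with 454 steps counted, the shift has its median at +1.8 kcal/mol; +1.0 kcal/mol to +2.6 kcal/mol holds eight of ten; this step, one of those counted, lies under that span. On a further step of the class, the reaction energy at ωB97M-V/def2-TZVP is estimated as the one at M06-2X/def2-TZVP plus 1.8 kcal/mol, usually to within 0.8 kcal/mol, that span's farthest reach from its median; the margin is on the shift between the two levels alone, not on how accurate either level is. Applied to this step, the rule turns 27.7 kcal/mol into 29.5 kcal/mol (plus 1.8 kcal/mol); the value computed at ωB97M-V/def2-TZVP is 28.6 kcal/mol; the difference, 0.9 kcal/mol, is outside the margin.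

How often such an estimate holds was counted on some computed cases of the class; for further cases it may hold less often.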